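`C[C:8]1=[CH:5][C:9](O)(O)[C:3]1=O`

Bonds to sort out here: C9-C3, C9-C5, C8-C5 and C3-C8, all in `C[C:8]1=[CH:5][C:9](O)(O)[C:3]1=O>>C[C:8](=[C:3]=O)[CH:5]=[C:9](O)O`. The steps of its class are taken from two public data sets and computed anew: those in which the same pattern of bonds between the same elements forms, breaks and changes in order.

Start with the left side of the arrow. The reactant is a cyclobutenone, a four-membered all-carbon ring running C3, C8, C5, C9 and back to C3. C3 is the carbonyl carbon, with a double bond to its oxygen and single bonds to C8 and C9. C8 carries a methyl group and has a double bond to C5. C5 has one hydrogen outside the ring. C9 is the saturated ring carbon: it holds two hydroxyl groups and has single bonds to C5 and C3.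

Now the changes, as drawn. C9-C3 breaks, and it is the one bond lost in this step. No bond forms between atoms that were apart. C9-C5 rises to a double bond. C8-C5 drops to a single bond. C3-C8 rises to a double bond. The methyl group, the hydrogen on C5, the two hydroxyl groups and the carbonyl oxygen all stay on the atoms that hold them in the reactant. At the saddle point these reacting atoms form a ring of four atoms.

The ring of the reactant is gone, so the product is an open chain. New in it is a ketene unit: C3 now bears its oxygen and C8 and nothing else, with double bonds on both sides. Also new is a carbon-carbon double bond that ends in C9, which now carries its two hydroxyl groups on a doubly bonded carbon.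

Counted from the minimum at the reactant end of the path: electronic energies, gas phase, geometries from B3LYP-D3(BJ)/def2-SVP throughout. At B3LYP/def2-SVP this step's barrier is 30.1 kcal/mol, at B3LYP-D3(BJ)/def2-SVP 29.8 kcal/mol: a move by -0.3 kcal/mol. For that change the class's median is -0.4 kcal/mol over 40 steps computed alike; eight of ten lie between -0.7 kcal/mol and -0.1 kcal/mol; this step lies inside that span. In eight of ten or more of these steps the class's median, added to the barrier at B3LYP/def2-SVP, gave the barrier at B3LYP-D3(BJ)/def2-SVP to within 0.3 kcal/mol: on a next step of the class computed alike allow for that much. This step's own sum, 29.7 kcal/mol, misses its barrier at B3LYP-D3(BJ)/def2-SVP by 0.1 kcal/mol: within the allowance; taken as it is, the barrier at B3LYP/def2-SVP misses that at B3LYP-D3(BJ)/def2-SVP by 0.3 kcal/mol; this step is one of the 40 steps counted.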